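Three bonds have to be made or broken in `c1cc([C@H:4]2[CH:3]=[CH:7][CH2:11][CH:1]=[CH:9]2)co1>>c1cc(-[c:4]2[cH:3][cH:7][cH:11][cH:1][cH:9]2)co1.[H][H]`: H4-H11 forms, H4-C4 breaks and C11-H11 breaks. As drawn, from left to right, this step is a loss of dihydrogen from a cyclohexa-1,4-diene to an arene. The reactant `[CH:7]1=[CH:3][CH:4](c2ccoc2)[CH:9]=[CH:1][CH2:11]1` is a six-membered carbon ring with a furan ring as its one substituent. Reading round the ring gives C4, C3, C7, C11, C1, C9 and back to C4. C3-C7 and C1-C9 are the two double bonds as drawn. C4 and C11 are the two saturated ring atoms, and they stand opposite each other: C3 and C7 lie between them on one side, C9 and C1 on the other. The two hydrogens that leave come from these two atoms, one from each. C4 is the substituted atom: it bears H4 and the furan ring, which is attached through a ring carbon that is not bonded to the ring oxygen. C11 is a methylene carbon: it bears H11 and a second hydrogen, which carries no label and stays on C11 in the product. The neighbours of C4 are C3 and C9, those of C11 are C7 and C1, and these four are alkene carbons with one hydrogen each and no substituent. On the product side, `[cH:11]1[cH:7][cH:3][c:4](-c2ccoc2)[cH:9][cH:1]1` is a benzene ring with the furan ring on C4, and `[H][H]` is dihydrogen, whose two atoms are H4 and H11. The furan ring carries no labels, and the bond that joins it to C4 stands on both sides of the reaction. In the six-membered ring, every bond changes. C4-C3, C4-C9, C7-C11 and C11-C1 are single in the reactant and gain double-bond character, while C3-C7 and C1-C9, double in the reactant, become ring bonds of the arene. The step as drawn has one reactant and two products: the carbon skeleton stays whole, and the two hydrogens go off as one molecule. Energies are electronic, at B3LYP-D3(BJ)/def2-SVP in the gas phase, counted from the minimum at the reactant end of the path; how far a bond has come means the share made of its change in Wiberg bond order between the path's two ends. The step has a barrier of 43.5 kcal/mol and a reaction energy of -8.0 kcal/mol. At the saddle point H4-H11 measures 1.04 Å (bond order 0.41), H4-C4 measures 1.51 Å (bond order 0.45) and C11-H11 measures 1.46 Å (bond order 0.49). The 45 steps of its class, computed alike, have a median of 47% for how far the three forming and breaking bonds have come at the saddle point, and eight of ten lie between 46% and 48%; here it is 46% on the mean: this step lies at the lower edge of that span. Of these steps the half with a reaction energy of -3.4 kcal/mol or under has its saddle points at a median of 46%, the other half at 48%: in this class the bonds have come less far at the saddle points of the more downhill steps; this step is of the more downhill half. Three classes computed alike, in the order of their median reaction energies, each with that median and with the median of how far the bonds have come at its saddle points: 118 steps of the kind a 1,3-dipolar cycloaddition of a nitrile oxide to an alkyne: -76.2 kcal/mol, 18%; 209 steps of the kind a four-electron ring opening of a 2H-oxete: -27.6 kcal/mol, 48%; this step's own class, 45 steps: -3.4 kcal/mol, 47%.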